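How close do the two reacting carbons stand at the transition state of this step?

The step as drawn is `Fc1c(N)c(N(C[CH:5]=[CH2:6])C(=O)OCC)[c:1]c(C(F)(F)F)c1NCc1ccc(cc1)C(F)(F)F>>c1(c(c(C(F)(F)F)[c:1]2[C@@H:5](CN(C(OCC)=O)c2c1N)[CH2:6])NCc1ccc(cc1)C(F)(F)F)F`.

What happens here is a closure of a five-membered ring by an aryl radical on an allyl group.

What surrounds the radical centre? In the reactant, C1 is the ring carbon with the open valence. One of its ring neighbours bears the trifluoromethyl group, and the other bears a nitrogen. That nitrogen also carries the ethoxycarbonyl group and the allyl group. The remaining ring positions hold an amino group, a fluorine and a benzylic amine nitrogen.

Which bonds have to change? The allyl group has its double bond between C5, the inner carbon, and C6, the terminal carbon. C5-C1 forms, and C6-C5 becomes single. In the product, C6 is a methylene end with the open valence.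

What do these two bonds look like at the saddle point? The optimised structure there has C5-C1 measuring 2.30 Å at the transition state, beside C6-C5 of length 1.35 Å at the transition state.

How do those lengths stand against the two sides of the step? The alkene bond shows C6-C5 measuring 1.32 Å at the path's reactant end and a C6-C5 distance of 1.49 Å at the product end of the path. The new ring bond has a C5-C1 separation of 1.53 Å at the product end.

How high is the barrier to this closure? For the energies, barriers count from the reactant-side minimum, in gas-phase free energy (low modes treated after Grimme, 1 atm and 298 K). A neural network potential named OrbMol v2 gave the geometries and energies. The climb comes out as a barrier of 4.2 kcal/mol. One initial conformer underlies the barrier.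

And where does the step finish? The calculation assigns it a -27.4 kcal/mol reaction energy, between the minima at either end. The potential imitates ωB97M-V with def2-TZVPD.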